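Study notes, one radical step. The forecaster had the structures, the bonds that change, the level, the medium and the question. What it lacked was any number from the calculation: no energy, no length.

The step as drawn: `COc1c(F)[cH:7][cH:5][c:3](c1)N1CCN(S(=O)(c2cc(ccc2)OC)=O)CC1.[CH3:1]>>O=S(N1CCN([C:3]2[C@H:5]([CH3:1])[CH:7]C(F)=C(C=2)OC)CC1)(c1cc(ccc1)OC)=O`

The change drawn is an addition of a small carbon radical to a ring carbon of a six-membered aromatic ring.

Reading the drawing: C1 is the carbon of the methyl radical, C5 is the ring carbon between C3 and C7, and C3 carries a piperazine nitrogen. One bond forms, C5-C1. C3-C5 and C5-C7 both drop to a single bond as drawn.

Now the forecaster's line of thought, kept short. The forecaster reasoned that C5 would turn from planar toward tetrahedral and that the ring would give up its aromatic character. It expected the new sigma bond and the delocalised radical to repay that loss only in part. The forecaster concluded that the transition state should be early, a mistaken inference, since by Hammond's postulate the uphill step it expected would point to a late transition state.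

Next, the adduct. The forecaster reasoned that the unpaired electron would be shared among C3, C7 and the methoxy-bearing carbon. It thought that the piperazine nitrogen and the methoxy oxygen could stabilise that spin through their lone pairs. The forecaster judged that the sulfonyl group would weaken the donation of the nitrogen on C3 only indirectly. The forecaster argued that the electron-rich ring would gain no large polar acceleration from the methyl radical.

For the height, the forecaster reasoned that the barrier should have two parts: an electronic climb, plus the free-energy cost of binding two species at a standard state. It assumed that the soft modes of the transition state would trim that cost. The forecaster concluded that an early transition state should leave the forming bond long.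

Now to the calculation: barriers start from the isolated molecules, in gas-phase free energy (low modes treated after Grimme, 1 atm and 298 K).

The energies and geometries were computed with the neural network potential OrbMol v2.

Energies come first. The step comes out with a reaction energy of -4.7 kcal/mol between the isolated, relaxed molecules of the two sides. At this level the step is downhill, so the guess that the loss of aromatic character would be repaid only in part did not hold. The calculation puts the step at a 17.9 kcal/mol barrier. The blind forecast of 17.0 kcal/mol for the barrier ended up 0.9 kcal/mol too low. One initial conformer lies behind the barrier.

On to geometry, ring bonds before the new one. One ring bond shows C3-C5 at 1.40 Å at the path's start, C3-C5 at 1.42 Å in the transition state and C3-C5 at 1.51 Å at the product end. The other ring bond shows C5-C7 at 1.39 Å at the path's start, C5-C7 at 1.41 Å in the transition structure and C5-C7 at 1.50 Å in the path's last minimum.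

Then comes the new bond, with a C5-C1 distance of 1.55 Å in the path's last minimum and C5-C1 at 2.20 Å at the saddle point. The guess of 2.29 Å for C5-C1 came out 0.09 Å too long. The potential was built to copy ωB97M-V in def2-TZVPD. The energy of the separated reactants was raised by four tenths of a kcal/mol, a correction fitted to DFT on similar steps.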